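Seeing `CC(=O)Oc1ccccc1[C@H]1CC(C)=NN1C(=O)[CH2:1][Cl:4].COC(=O)C[S-:6]>>COC(=O)C[S:6][CH2:1]C(=O)N1N=C(C)C[C@@H]1c1ccccc1OC(C)=O.[Cl-:4]`, the forecaster pictured S6 attacking C1 from the rear, opposite the departing Cl4. As drawn, from left to right, this step is a displacement of chloride from a chloroacetamide by a thiolate. As drawn, C1 is a methylene carbon between Cl4 and a carbonyl group. The amide nitrogen belongs to a five-membered ring and is bonded to a second ring nitrogen that carries a double bond to carbon.

The forecaster assumed that the thiolate would cling near the methylene hydrogens and the amide region before attack, which would stabilise the reactant side. The forecaster reasoned that the neighbouring carbonyl should help through overlap of its empty orbital with the forming and breaking bonds at C1. Its dipole was thought to stabilise the negative charge spread over sulfur and chlorine. The forecaster argued that a ring nitrogen attached to an imine-type nitrogen would give less to the carbonyl and leave it more electron-withdrawing. The forecaster judged C1 to be an unhindered primary carbon. The thiolate should be soft and polarisable, and chloride should leave reasonably well. The forecaster expected a downhill step because a carbon-sulfur bond would form and the charge would end up on a small chloride ion. The forecaster inferred a somewhat early transition state, with C1-Cl4 moderately stretched and C1-S6 long. The forecaster concluded that these factors would lower the barrier and fixed a figure for it and for both lengths.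

Trained on ωB97M-V/def2-TZVPD data, the neural network potential OrbMol v2 supplied geometries and energies; only one starting conformer was followed. As a convention, the setting, unless another is named: free energy (low modes after Grimme, 1 atm), OrbMol v2, the gas phase, with a barrier measured from the complex of the two partners. The calculation yields a 16.3 kcal/mol barrier, and the blind forecast of 9.0 kcal/mol for the barrier lies 7.3 kcal/mol under the calculated value.

Now the geometry. Two lengths frame the saddle point: C1-Cl4 measuring 1.80 Å at the reactant end of the path and C1-S6 measuring 1.82 Å at the product end of the path. The optimised saddle point has an angle S6-C1-Cl4 of 175° at the transition state. By bond order is meant the Wiberg bond order from GFN2-xTB, by charge the GFN2-xTB charge, on the potential's geometries. Next come C1-S6 with a bond order of 0.39 at the transition state and C1-Cl4 with a bond order of 0.47. The distances of the same two bonds are the remaining question. On the sulfur side, the computed structure has C1-S6 measuring 2.44 Å; the forecast of 2.50 Å for C1-S6 is 0.06 Å longer than the calculated value and counts as a hit. On the chlorine side, the same structure has C1-Cl4 measuring 2.24 Å, and the forecast of 2.22 Å for C1-Cl4 is 0.02 Å shorter than the calculated value and counts as a hit.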